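Start with the neighbours of the reacting atoms in `N=[CH2:3].[H]/N=C\[N:5]=[C:7]=[NH:8]>>[H]/N=C\[NH:5][C:7](=[N:8]/[H])/[CH:3]=N/[H]`: you see an imine nitrogen next to C3 and an iminomethyl group on N5. The steps of one class all share one pattern of changing bonds between the same elements; in this step a carbon-carbon bond forms, a hydrogen-nitrogen bond forms, a carbon-hydrogen bond breaks and a carbon-nitrogen double bond becomes a single bond; the members are steps that start from two molecules, taken from a public data set and computed anew. In the steps of one class the same bonds change and the same ones share an atom; the members have at most 10 non-hydrogen atoms. What are the two molecules? One is methanimine: C3 is double-bonded to a nitrogen that carries one hydrogen, and C3 bears H3 and a second hydrogen. The other is a carbodiimide: C7 is double-bonded to both N5 and N8, and N8 carries one hydrogen. The iminomethyl group on N5 is a carbon with one hydrogen, double-bonded to a nitrogen that also carries one hydrogen. Which hydrogen travels? H3, one of the two on C3: C3-H3 breaks and N5-H3 forms. And where does C3 find its new partner? At C7, the carbon between the two nitrogens of the carbodiimide, where C7-C3 forms. In the same step, N5-C7 drops to a single bond. What do you see at the saddle point? C3, H3, N5 and C7 form a ring of four atoms, and N8 lies outside it. In the product, N5 bears the former H3, and C7 bears C3, an imine carbon with one hydrogen left. Barriers from the separated molecules, in electronic energy, in the gas phase, on geometries optimised at B3LYP-D3(BJ)/def2-SVP. This step's barrier is 64.2 kcal/mol at B3LYP-D3(BJ)/def2-SVP and 69.5 kcal/mol at ωB97M-V/def2-TZVP: it moves by +5.3 kcal/mol. Eight of ten of the 76 steps of its class computed alike show a move between +1.5 kcal/mol and +6.8 kcal/mol, with a median of +3.7 kcal/mol: this step lies inside that span. For a next step of this class computed alike, add the class's median to its barrier at B3LYP-D3(BJ)/def2-SVP and allow 3.1 kcal/mol either way for the barrier at ωB97M-V/def2-TZVP: of the steps counted, eight of ten or more bear that out. If nothing is added, this step's barrier at B3LYP-D3(BJ)/def2-SVP is 5.3 kcal/mol off the one at ωB97M-V/def2-TZVP; once the median is added the distance is 1.6 kcal/mol (the sum: 67.9 kcal/mol): within the allowance. The 76 steps counted include this step.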